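Two bonds have to break in `O=[S@:5]1[CH2:9][C:7](c2ccccc2F)=[CH:2][CH2:4][O:6]1>>O=[S:5]=[O:6].Fc1ccccc1[C:7](=[CH2:9])[CH:2]=[CH2:4]`: C9-S5 and C4-O6. As drawn, from left to right, this step is a retro-hetero-Diels-Alder loss of sulfur dioxide from a sultine to a diene. The reactant, the sultine `O=[S@:5]1[CH2:9][C:7](c2ccccc2F)=[CH:2][CH2:4][O:6]1`, is drawn as a ring of six atoms, running S5, C9, C7, C2, C4, O6 and back to S5. S5 stands in that ring between C9 and O6, carries a further, unlabelled oxygen through a double bond, and is drawn with a defined configuration. C9 is a methylene group between S5 and C7, and C4 is a methylene group between C2 and O6. The ring double bond joins C7 and C2. C2 carries one hydrogen. C7 carries no hydrogen: its substituent is a phenyl ring with a fluorine ortho to the point of attachment, and this aryl group is the one substituent on the ring carbons. Breaking C9-S5 detaches S5 from the carbon chain at one end, and breaking C4-O6 detaches O6 at the other, so the ring opens at two places and gives two molecules. The fragment holding S5 and O6 is sulfur dioxide, `O=[S:5]=[O:6]`. There S5 keeps its unlabelled oxygen, O6 is bonded to S5 alone, and O6-S5 rises to a double bond. The four-carbon fragment is the diene `[CH2:4]=[CH:2][C:7](=[CH2:9])c1ccccc1F`, with its chain running C9, C7, C2, C4. In it C9-C7 rises to a double bond, C2-C4 rises to a double bond, and C7-C2 drops to a single bond. C9 and C4 are the terminal methylene groups of the diene, and the aryl group stays on C7, an inner carbon of the chain. No pair of atoms that is unbonded in the sultine is bonded in the products: the six changes are two breaking bonds and four changes of bond order, all in the same step. At the transition state the reacting atoms form a ring of six atoms, and its shape is exo. At B3LYP-D3(BJ)/def2-SVP in the gas phase: electronic energies, counted from the minimum at the reactant end of the path; a bond's progress is the share made of its change in Wiberg bond order between the path's two ends. The barrier comes to 19.0 kcal/mol, the reaction energy to +6.6 kcal/mol. The saddle point has C9-S5 at 2.26 Å (bond order 0.43) and C4-O6 at 2.00 Å (bond order 0.37). There the two breaking bonds have come 55% of their way on the mean; in its class, 85 steps computed alike, the median is 55% and eight of ten lie between 52% and 57%: this step lies inside that span. Cut in two at their median reaction energy, +7.3 kcal/mol, these steps part so: the less uphill half has its saddle points at a median of 54%, the other half at 57%: in this class the bonds have come less far at the saddle points of the less uphill steps; this step is of the less uphill half. Three classes computed alike, in the order of their median reaction energies, each with that median and with the median of how far the bonds have come at its saddle points: 156 steps of the kind a 1,3-dipolar cycloaddition of a nitrile imine to an alkyne: -108.0 kcal/mol, 15%; 56 steps of the kind a 1,3-dipolar cycloaddition of a nitrile sulfide to a carbonyl group: -23.5 kcal/mol, 32%; this step's own class, 85 steps: +7.3 kcal/mol, 55%. In this step's class the bonds have come within 3 points of the class's median in eight of ten or more of the steps: so much to allow for on a next step of the class; less far the less uphill that next step is. At the more reliable ωB97M-V/def2-TZVP the median reaction energy for the 1,3-dipolar cycloaddition of a nitrile sulfide to a carbonyl group would be about -36 kcal/mol in place of -23.5 kcal/mol.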